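`CC1O[C:3](=O)[C:7]1=O.C[CH:2]=[CH2:5]`

The ring of atoms in which the bonds change holds four atoms at the saddle point, C2, C3, C7 and C5, and the reaction as drawn is `CC1O[C:3](=O)[C:7]1=O.C[CH:2]=[CH2:5]>>CC1O[C:3](=O)[CH:2](C)[CH2:5][C:7]1=O`.

What changes in this step is this: two carbon-carbon bonds form, a carbon-carbon bond breaks and a carbon-carbon double bond becomes a single bond; the class of this step holds steps that start from two molecules, taken from a public data set and computed anew, that share one pattern of such changes with it. The class takes in which changing bonds share an atom and leaves out all else in a structure; in size the members go up to 10 non-hydrogen atoms.

What are the two molecules? The one that holds C3 and C7 is a four-membered cyclic ester. Its ring consists of C3, C7, the ring oxygen and a carbon bearing a methyl group and one hydrogen; that carbon is bonded to C7 and to the ring oxygen, and the ring oxygen is bonded to C3. C3 is the ester carbon, with its carbonyl oxygen and the ring oxygen. C7 is a ketone carbon with a carbonyl oxygen of its own. These two carbonyl carbons are bonded directly to each other. The other molecule is propene: C2 is its inner alkene carbon, bearing the methyl group and one hydrogen, and C5 is its methylene end.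

Which bonds change, and between which atoms? C2-C3 forms, joining the inner alkene carbon of propene to the ester carbon. C5-C7 forms, joining the methylene end to the ketone carbon. C3-C7 breaks, the bond between the two carbonyl carbons. C2-C5 drops to a single bond.

What is new in the product? It is a six-membered cyclic ester, and its ring contains the new bonds C2-C3 and C5-C7. The ester carbon C3 now bears C2 in place of C7, and the ketone carbon C7 now bears C5 in place of C3. C2 is a ring carbon with its methyl group and one hydrogen, and C5 is a ring methylene.

One level throughout, B3LYP-D3(BJ)/def2-SVP, geometries and harmonic frequencies included; 298.15 K, ideal gases at 1 atm each; in this class two molecules meet at the saddle point; each barrier is taken from the separated molecules. A Gibbs free energy of activation adds to the electronic barrier the changes in zero-point energy, thermal enthalpy and, times minus the temperature, entropy. For this step the calculation gives 37.5 kcal/mol in electronic energy and 51.3 kcal/mol in free energy: its correction is +13.8 kcal/mol. By itself the entropy term is +13.5 kcal/mol: two molecules that moved freely are one unit at the saddle point, and that motion is now vibration. 186 of this class's steps give a median correction of +13.8 kcal/mol; their middle four fifths span +12.2 kcal/mol to +15.2 kcal/mol; the step told here lies inside that range. A margin of 1.6 kcal/mol around the electronic barrier plus 13.8 kcal/mol took in at least four in five of these steps: keep it for a further step. On this step the rule predicts 51.3 kcal/mol, the calculation finds 51.3 kcal/mol, 0.0 kcal/mol away, inside the margin.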